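The question is what happens to the barrier of a ring closure when the group on the side chain of the aldehyde is changed from dimethylcarbamoyl to 3-furyl. The answer starts from the structures. The dimethylcarbamoyl member is drawn as `FC(F)(F)/[CH:7]=[CH:5]/[CH:1]=[CH2:3].CN(C)C(=O)C[CH:9]=[O:6]>>CN(C)C(=O)C[C@@H:9]1[C@H:7](C(F)(F)F)[CH:5]=[CH:1][CH2:3][O:6]1`. The 3-furyl member joins the same diene, `[CH2:3]=[CH:1]/[CH:5]=[CH:7]/C(F)(F)F`, to the aldehyde `[O:6]=[CH:9]Cc1ccoc1`. In both members C7 carries the trifluoromethyl group and C3 is the unsubstituted methylene end of the diene. C9 is the aldehyde carbon and O6 its oxygen. C9 also carries a methylene group, and the varied group stands on that methylene. It therefore sits one atom away from C9 and is bonded to no reacting atom. Two bonds form, C7-C9 and C3-O6. C9-O6, C7-C5 and C1-C3 each drop to a single bond, and C5-C1 rises to a double bond. The product has a six-membered ring holding O6, C3, C1, C5, C7 and C9. The transition state of each member is endo, with the reacting atoms in a ring of six atoms.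

The forecaster reasoned that anything making the aldehyde carbon more electron deficient should ease formation of C7-C9. The forecaster judged the dimethylcarbamoyl group to withdraw electron density much more than a furyl ring, and it expected a more positive C9 with a lower-lying acceptor orbital. The forecaster expected the amide carbonyl dipole to add an electrostatic stabilization absent from the separated molecules. The furyl ring was thought to be weakly withdrawing, with only a small contact to offer. The forecaster concluded that the dimethylcarbamoyl member would lie below the other by a stated gap.

In what follows, unless something else is named, barriers are counted from the separated molecules and given in electronic energy, in the gas phase, at ωB97M-V/def2-TZVP//B3LYP-D3(BJ)/def2-SVP. The blind forecast that the dimethylcarbamoyl member would have the lower barrier does not hold: the barrier in electronic energy above the separated molecules at ωB97M-V/def2-TZVP//B3LYP-D3(BJ)/def2-SVP in the gas phase for the 3-furyl member, 23.5 kcal/mol, is lower than that for the dimethylcarbamoyl member, 25.2 kcal/mol. On the size of the gap, the blind forecast of 1.5 kcal/mol for the gap by which the dimethylcarbamoyl member would lie below the other, both barriers taken in electronic energy above the separated molecules at ωB97M-V/def2-TZVP//B3LYP-D3(BJ)/def2-SVP in the gas phase, came out 3.2 kcal/mol too large. Going from the dimethylcarbamoyl member to the 3-furyl member, the barrier in electronic energy above the separated molecules at ωB97M-V/def2-TZVP//B3LYP-D3(BJ)/def2-SVP in the gas phase of the 3-furyl member lies 1.7 kcal/mol below that of the dimethylcarbamoyl member.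

Next come the transition states of the two members. The bond orders are of Wiberg's kind, in the IAO basis and the charges are IAO charges, at B3LYP-D3(BJ)/def2-SVP. The varied group stands one atom from C9. The bond to ask about next is C7-C9, then C3-O6, and then the charges on the atoms that these two bonds join. The two members are about the same in the C7-C9 distance, the C3-O6 distance, the charge on C7, the charge on C3, the charge on C9 and the charge on O6, all at the transition state. For the place of the saddle point on the path, the transition state is central in both members. At the product end of the path, the reaction energy in electronic energy between the separate, relaxed molecules of the two sides at ωB97M-V/def2-TZVP//B3LYP-D3(BJ)/def2-SVP in the gas phase for the 3-furyl member, -26.5 kcal/mol, is higher than that for the dimethylcarbamoyl member, -30.0 kcal/mol. A second pair of barriers closes the answer: the barrier in electronic energy above the separated molecules at B3LYP-D3(BJ)/def2-SVP in the gas phase for the 3-furyl member, 16.7 kcal/mol, is lower than that for the dimethylcarbamoyl member, 18.8 kcal/mol.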